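Start with the drawing, `C/[C:4](=[N:2]\O)[CH:9](N)[OH:3]>>C[C:4]1([OH:3])[N:2](O)[CH:9]1N`, and read off which groups you find on the reacting atoms. The steps of one class all share one pattern of changing bonds between the same elements; in this step a carbon-nitrogen bond forms, a carbon-oxygen bond forms, a carbon-oxygen bond breaks and a carbon-nitrogen double bond becomes a single bond; the members are steps that start from one molecule, taken from a public data set and computed anew. Of a structure only the changing bonds, and which of them have an atom in common, decide on membership; 9 non-hydrogen atoms is the largest member's size. Now go through the reactant with me, one labelled atom at a time. What does C4 carry? It has a methyl group, a double bond to N2 and a single bond to C9. What does N2 carry besides that double bond? It has a hydroxyl group of its own, and the oxygen of that group has no label. And C9, right next to C4? You find an amino group, one hydrogen and a second hydroxyl group, whose oxygen is O3. Amino and hydroxyl share that one carbon. The reactant is an open chain with no ring anywhere in it, and the drawing shows no formal charge on any atom. Which bonds change? C9-N2 forms and C9-O3 breaks, while C4-O3 forms and C4-N2 drops to a single bond. What is new in the product? You now have a three-membered ring of C4, N2 and C9. C4 bears O3 as a hydroxyl group beside its methyl group, N2 bears its hydroxyl group as a ring atom, and C9 is left with the amino group and its hydrogen. Counted from the minimum at the reactant end of the path: electronic energies, gas phase, geometries from B3LYP-D3(BJ)/def2-SVP throughout. This step's barrier is 64.3 kcal/mol at M06-2X/def2-TZVP and 61.8 kcal/mol at ωB97M-V/def2-TZVP: it moves by -2.5 kcal/mol. Eight of ten of the 74 steps of its class computed alike show a move between -3.7 kcal/mol and -1.8 kcal/mol, with a median of -2.6 kcal/mol: this step lies inside that span. For a next step of this class computed alike, add the class's median to its barrier at M06-2X/def2-TZVP and allow 1.1 kcal/mol either way for the barrier at ωB97M-V/def2-TZVP: it held in eight of ten or more of these steps. This step's own barriers, 64.3 kcal/mol at M06-2X/def2-TZVP and 61.8 kcal/mol at ωB97M-V/def2-TZVP, differ by 2.5 kcal/mol; the class's median added gives a sum of 61.7 kcal/mol, 0.1 kcal/mol away: within the allowance. This step is itself among the 74 steps counted.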